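In `Cc1cccc[n:3]1` the ring nitrogen N3 has a methyl group on one neighbouring ring carbon and a hydrogen-bearing ring carbon on the other side. In `C/C=C/[CH2:8][Br:6]` the methylene carbon C8 carries Br6 on one side and a carbon of the double bond on the other, and the opposite end of that double bond holds a methyl group. The reaction as drawn is `Cc1cccc[n:3]1.C/C=C/[CH2:8][Br:6]>>C/C=C/[CH2:8][n+:3]1ccccc1C.[Br-:6]`. Two bonds change: N3-C8 forms and C8-Br6 breaks. On the right N3 is bonded to C8 and Br6 is a bromide ion. The step drawn here, read from left to right, is a Menshutkin-type alkylation of an azine at nitrogen by an alkyl halide.

What would one expect from these structures alone? The forecaster reasoned that the double bond beside C8 should stabilise that carbon by conjugation as Br6 loosens. It argued that bromide would be a good leaving group and that the separating ions would be well solvated. C8-Br6 was expected to stretch ahead of the tightening of N3-C8. The methyl group beside N3 was expected to make the approach to that nitrogen harder. The forecaster judged that allylic activation should lower the barrier and that the methyl group should raise it. The forecaster reasoned that the ions would separate only as the reaction went on, and that the transition state should lie near the middle of the path. The forecaster expected a single stage through one saddle point, with no intermediate.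

Barriers are counted from the complex of the two partners; unless something else is named they are given in electronic energy, in a conductor-like polarizable continuum model of acetonitrile, at B3LYP-D3(BJ)/ma-def2-SVP (with p functions on hydrogen); the geometries were optimised in that medium too. By bond order is meant the Wiberg bond order in the IAO basis.

Where do N3, C8 and Br6 stand on the way up? At 25% of the stretch of the path in which the bonds change the electronic energy at B3LYP-D3(BJ)/ma-def2-SVP (with p functions on hydrogen) in a conductor-like polarizable continuum model of acetonitrile is 5.7 kcal/mol above the complex of the two partners, with N3-C8 at 2.61 Å (bond order 0.09), C8-Br6 at 2.40 Å (0.58).

Where does the transition state lie? The transition state comes at 39% of the stretch of the path in which the bonds change. The blind forecast that the transition state would be central does not hold: the two forming and breaking bonds have made 37% of their change in bond order at the transition state, on average: by that measure (under 40% early, over 60% late) it is early; where it lies on the way, in per cent of the stretch, is another measure.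

How high is the saddle point? The calculation arrives at a barrier of 13.9 kcal/mol in electronic energy above the complex of the two partners at ωB97M-V/def2-TZVP//B3LYP-D3(BJ)/ma-def2-SVP (with p functions on hydrogen) in a conductor-like polarizable continuum model of acetonitrile. The path itself carries a barrier of 6.7 kcal/mol in electronic energy above the complex of the two partners at B3LYP-D3(BJ)/ma-def2-SVP (with p functions on hydrogen) in a conductor-like polarizable continuum model of acetonitrile. The blind forecast of 20.0 kcal/mol for the barrier in electronic energy above the complex of the two partners at B3LYP-D3(BJ)/ma-def2-SVP (with p functions on hydrogen) in a conductor-like polarizable continuum model of acetonitrile was 13.3 kcal/mol too high.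

Do the two bonds change together or one after the other? C8-Br6 reaches half of its change at 35% of the stretch of the path in which the bonds change, and N3-C8 reaches half of its change at 66% of that stretch. At the transition state, N3-C8 is less advanced than C8-Br6. On their sequence, the blind forecast that C8-Br6 would change before N3-C8 along the path holds: along the path C8-Br6 changes before N3-C8.

In how many stages does the path run? The forecast that the path would run in one stage holds: the path runs in one stage.

Beyond the transition state, the atoms to look at are N3, C8 and Br6 once more. At 76% of the stretch of the path in which the bonds change the electronic energy at B3LYP-D3(BJ)/ma-def2-SVP (with p functions on hydrogen) in a conductor-like polarizable continuum model of acetonitrile is 1.3 kcal/mol below the complex of the two partners, with N3-C8 at 1.95 Å (bond order 0.59), C8-Br6 at 3.02 Å (0.08).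

At 76% of that stretch the path is not yet at its end: the energy there lies 23.4 kcal/mol above the minimum at the product end of the path. The calculation finds a reaction energy in electronic energy between the minima at the two ends of the path at B3LYP-D3(BJ)/ma-def2-SVP (with p functions on hydrogen) in a conductor-like polarizable continuum model of acetonitrile that comes to -24.7 kcal/mol.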